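`CNC(=O)[C:9](/[CH:6]=[CH:1]\[CH:4]=[CH2:3])=[O:5]`

A ketone carbon, C9, is where the eye lands: it carries O5 as its carbonyl oxygen, a methylamide group through the amide carbonyl on one side, and a four-carbon chain on the other. That chain runs C6, C1, C4, C3, with one double bond between C6 and C1, another between C4 and C3, and a methylene end at C3. The double bond between C6 and C1 is drawn cis, with C9 and C4 on the same side of it. The amide nitrogen bears a methyl group and a hydrogen, and it stands two bonds away from C9.

The reaction as drawn is `CNC(=O)[C:9](/[CH:6]=[CH:1]\[CH:4]=[CH2:3])=[O:5]>>CNC(=O)[C:9]1=[CH:6][CH:1]=[CH:4][CH2:3][O:5]1`.

No reagent appears over the arrow, and the product is an isomer of the starting material. On the right-hand side there is a six-membered ring of five carbons and one oxygen, and the amide group stays on C9, now a ring carbon. The one new connection joins the carbonyl oxygen to the methylene end: C3-O5 forms. The rest is a reshuffle of double bonds along the chain. C9-O5 drops to a single bond, C1-C6 drops to a single bond, and C3-C4 drops to a single bond. C6-C9 rises to a double bond, and C4-C1 rises to a double bond. Counting from O5 along to C3, the left side has three double bonds and the right side has two, both inside the ring. The ketone is gone, O5 is now a ring ether oxygen between C9 and C3, and C3 is the one saturated carbon of the ring.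

For anyone planning around this ring closure, the question is how high its barrier stands.

Each number in a solvent rests on single points at the gas-phase geometries, in electronic energy at B3LYP-D3(BJ)/def2-SVP, and is set against the gas phase; the barrier is counted from the minimum at the reactant end of the path; up to 0.5 kcal/mol counts as about the same.

The calculation finds a barrier of 16.8 kcal/mol in the gas phase.

Acetonitrile lowers the barrier by 0.4 kcal/mol in the conductor-like model and lowers it by 0.9 kcal/mol in SMD: the first counts as about the same as in the gas phase.

Toluene lowers the barrier by 0.2 kcal/mol in the conductor-like model and lowers it by 0.6 kcal/mol in SMD: the first counts as about the same as in the gas phase.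

Acetonitrile and toluene leave the barrier about where the other does, 0.2 kcal/mol apart, both in the conductor-like model.

Charges are IAO charges.

The labelled atoms are O5, the carbonyl oxygen as drawn, and the chain carbons C9, C6, C1, C4 and C3, where C3-O5 forms, C9-O5, C1-C6 and C3-C4 drop to single bonds, and C6-C9 and C4-C1 rise to double bonds.

At the transition state the labelled atoms bear about as much charge, signs aside, as at the reactant end of the path.

In every 100 steps computed alike whose labelled atoms bear about as much charge, signs aside, at the transition state, acetonitrile in the conductor-like model lowers the barrier in 51, raises it in 16 and leaves it about the same in 33: this step belongs to the 33 with about the same barrier; in SMD acetonitrile lowers this step's barrier.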